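The forecaster saw the structures, the bonds that change, the level and the medium; it saw no number of the calculation. The step in question is `Fc1ccc([C:2]2=[C:6](C(F)(F)F)[CH2:4][C:7](=[O:3])[CH2:5]2)cc1>>[O+:3]#[C-:7].Fc1ccc([C:2](=[CH2:5])[C:6](C(F)(F)F)=[CH2:4])cc1`. The step drawn here, read from left to right, is a cheletropic loss of carbon monoxide from a cyclic ketone to a diene.

The reactant is a five-membered cyclic ketone with one double bond in its ring. In the labels of the reaction, C7 carries the carbonyl oxygen O3 and stands between the two methylene carbons C4 and C5. C2 bears the fluorophenyl group, C6 bears the trifluoromethyl group, and these two carbons share the ring's double bond. As drawn, C5-C7 and C4-C7 break in the same step, and C7 leaves with O3 as carbon monoxide. C5-C2 and C6-C4 rise to double bonds, C7-O3 rises to a triple bond, and C2-C6 drops to a single bond.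

The forecaster reasoned that the two bonds to C7 would break in one event. It pictured the ring opening like a hinge. The forecaster judged the loss of carbon monoxide to be hard because the carbonyl carbon would have to rehybridize on the way there. The aryl group on C2 should soften the barrier slightly by delocalizing the partial radical character at C2. The trifluoromethyl group should change little. The forecaster concluded that the barrier should sit somewhat below that of the unsubstituted case. The two breaking bonds should stretch to roughly the same degree. It expected C5-C7 on the aryl side to run a little ahead on the mistaken premise that its cleavage should be better stabilized; it is cleavage of C4-C7 that would put radical character at C2 for the aryl group to delocalize. The forecaster concluded that the transition state should sit in the middle of the path with the ring partly opened.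

Now the calculation. Its saddle point carries a single imaginary frequency of 489i cm-1. The opening question is how far the two breaking bonds stretch. The calculation starts from C5-C7 measuring 1.53 Å at the reactant end of the path and C4-C7 measuring 1.53 Å. The optimised structure has C5-C7 measuring 2.13 Å at the transition state. The forecast of 2.22 Å for C5-C7 came out 0.09 Å too long, which counts as a hit. On the trifluoromethyl side stands C4-C7 measuring 2.12 Å; the forecast of 2.12 Å for C4-C7 came out exactly right, which counts as a hit. Set side by side, C5-C7 at the transition state, 2.13 Å, and C4-C7, 2.12 Å, are about the same.

Bond orders come next, and bond orders are Wiberg bond orders in the IAO basis and charges are IAO charges, at B3LYP-D3(BJ)/def2-SVP. The two breaking bonds carry a C5-C7 bond order of 0.40 at the transition state and a C4-C7 bond order of 0.40. The link between the carbonyl carbon and its oxygen carries a C7-O3 bond order of 2.27. Along the four carbons of the future diene, the structure has a C5-C2 bond order of 1.41, a C6-C4 bond order of 1.41 and a C2-C6 bond order of 1.34.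

The charges tell of the same atoms on the way to this point. C7 goes from a charge of 0.40 e on C7 at the reactant end of the path to a charge of 0.22 e on C7 at the transition state. C5 goes from a charge of -0.30 e on C5 at the reactant end of the path to a charge of -0.27 e on C5 at the transition state. C4 goes from a charge of -0.30 e on C4 at the reactant end of the path to a charge of -0.25 e on C4 at the transition state.

How far along are the two bonds at the saddle point? C5-C7 has made 59% of its change in bond order, and C4-C7 has made 58% of its change in bond order. C5-C7 and C4-C7 are about equally far along at the transition state, and along the path C5-C7 and C4-C7 change together. In the motion across the saddle point, of the stretching of the two breaking bonds in the imaginary mode, C5-C7 makes up 50%, and of the stretching of the two breaking bonds in the imaginary mode, C4-C7 makes up 50%. On average the two breaking bonds stand at 58% of their change in bond order at the transition state. The path has a single stage. On the place of the saddle point along the path, the blind forecast that the transition state would be central holds: the saddle point is central.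

That leaves the energy of the step. Energies are given in enthalpy at ωB97M-V/def2-TZVP//B3LYP-D3(BJ)/def2-SVP in the gas phase, unless something else is named, and a barrier is counted from the minimum at the reactant end of the path. The step as drawn comes with a reaction energy of 23.0 kcal/mol in enthalpy between the minima at the two ends of the path at ωB97M-V/def2-TZVP//B3LYP-D3(BJ)/def2-SVP in the gas phase. The climb to the saddle point is the remaining quantity. On the geometries optimised at B3LYP-D3(BJ)/def2-SVP, the saddle point's and those of the minima on both sides, the barrier in enthalpy above the minimum at the reactant end of the path in the gas phase comes to 53.5 kcal/mol at B3LYP-D3(BJ)/def2-SVP, 51.9 kcal/mol at B3LYP-D3(BJ)/6-31G(d), 54.2 kcal/mol at M06-2X/6-31G(d), 57.9 kcal/mol at ωB97X-D/6-311+G(d,p) and 54.6 kcal/mol at ωB97M-V/def2-TZVP. The blind forecast of 47.0 kcal/mol for the barrier in enthalpy above the minimum at the reactant end of the path at ωB97M-V/def2-TZVP//B3LYP-D3(BJ)/def2-SVP in the gas phase came out 7.6 kcal/mol too low.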